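`FC(F)(F)[C:8]1=[C:3](C(F)(F)F)[C@@:6]2(c3ccncc3)O[C@@H:7]1[CH:1]=[CH:4]2`

C6-C3 and C7-C8 are the two bonds that have to break in `FC(F)(F)[C:8]1=[C:3](C(F)(F)F)[C@@:6]2(c3ccncc3)O[C@@H:7]1[CH:1]=[CH:4]2>>FC(F)(F)[C:8]#[C:3]C(F)(F)F.c1cc(-[c:6]2o[cH:7][cH:1][cH:4]2)ccn1`, and nothing new forms between atoms that were apart. Reading the drawing: an oxygen bridges C6 and C7, C6 carries the pyridine ring, C7 carries a hydrogen, and C8 and C3 each carry a trifluoromethyl group. On the product side C8-C3 is a triple bond. C6-C4 and C1-C7 rise to double bonds and C4-C1 drops to a single bond, which leaves a five-membered ring of one oxygen and four carbons, with the pyridine ring on C6.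

As drawn, from left to right, this step is a retro-Diels-Alder loss of an alkyne from a 7-oxanorbornadiene to a furan.

Note to self on the setup: the saddle point and the minima on both sides were optimised at B3LYP-D3(BJ)/def2-SVP, and every other level below is a single point on those geometries. How high is the barrier there? What reaction energy comes with it? And what do these two numbers come to at each of the other levels?

For these notes, the level is B3LYP-D3(BJ)/def2-SVP in the gas phase and the energies are given in electronic energy, unless something else is named; a barrier is counted from the reactant at its lowest located minimum.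

Start with the home values. The step needs a barrier of 28.8 kcal/mol in electronic energy above the reactant at its lowest located minimum at B3LYP-D3(BJ)/def2-SVP in the gas phase. The products come with a reaction energy in electronic energy between the separate, relaxed molecules of the two sides at B3LYP-D3(BJ)/def2-SVP in the gas phase that comes to 19.3 kcal/mol.

Now the basis set changes while the functional stays put. Here the step shows a barrier of 30.0 kcal/mol in electronic energy above the reactant at its lowest located minimum at B3LYP-D3(BJ)/6-31G(d)//B3LYP-D3(BJ)/def2-SVP in the gas phase. For the two sides of the reaction I write down a reaction energy in electronic energy between the separate, relaxed molecules of the two sides at B3LYP-D3(BJ)/6-31G(d)//B3LYP-D3(BJ)/def2-SVP in the gas phase that comes to 20.9 kcal/mol. Set against B3LYP-D3(BJ)/def2-SVP, B3LYP-D3(BJ)/6-31G(d)//B3LYP-D3(BJ)/def2-SVP raises the barrier, counted from the reactant at its lowest located minimum, by 1.2 kcal/mol, both in electronic energy in the gas phase.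

On to the next basis set. The saddle point now stands at a barrier of 26.5 kcal/mol in electronic energy above the reactant at its lowest located minimum at B3LYP-D3(BJ)/def2-TZVP//B3LYP-D3(BJ)/def2-SVP in the gas phase. The products go into the notes with a reaction energy in electronic energy between the separate, relaxed molecules of the two sides at B3LYP-D3(BJ)/def2-TZVP//B3LYP-D3(BJ)/def2-SVP in the gas phase that comes to 12.4 kcal/mol. Set against B3LYP-D3(BJ)/def2-SVP, B3LYP-D3(BJ)/def2-TZVP//B3LYP-D3(BJ)/def2-SVP lowers the barrier, counted from the reactant at its lowest located minimum, by 2.3 kcal/mol, both in electronic energy in the gas phase.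

Another entry comes from the same family. The calculation gives a barrier of 29.5 kcal/mol in electronic energy above the reactant at its lowest located minimum at B3LYP/6-31G(d)//B3LYP-D3(BJ)/def2-SVP in the gas phase. Beside it goes a reaction energy in electronic energy between the separate, relaxed molecules of the two sides at B3LYP/6-31G(d)//B3LYP-D3(BJ)/def2-SVP in the gas phase that comes to 10.0 kcal/mol. Set against B3LYP-D3(BJ)/def2-SVP, B3LYP/6-31G(d)//B3LYP-D3(BJ)/def2-SVP moves the barrier, counted from the reactant at its lowest located minimum, by 0.7 kcal/mol, which counts as about the same, both in electronic energy in the gas phase.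

Now a different functional, taken on two basis sets. This entry has a barrier of 36.8 kcal/mol in electronic energy above the reactant at its lowest located minimum at ωB97X-D/def2-SVP//B3LYP-D3(BJ)/def2-SVP in the gas phase. With it stands a reaction energy in electronic energy between the separate, relaxed molecules of the two sides at ωB97X-D/def2-SVP//B3LYP-D3(BJ)/def2-SVP in the gas phase that comes to 25.4 kcal/mol. Set against B3LYP-D3(BJ)/def2-SVP, ωB97X-D/def2-SVP//B3LYP-D3(BJ)/def2-SVP raises the barrier, counted from the reactant at its lowest located minimum, by 8.0 kcal/mol, both in electronic energy in the gas phase.

Last on my list comes the second of those two basis sets. The same saddle point here carries a barrier of 35.6 kcal/mol in electronic energy above the reactant at its lowest located minimum at ωB97X-D/6-311+G(d,p)//B3LYP-D3(BJ)/def2-SVP in the gas phase. The products close the entry with a reaction energy in electronic energy between the separate, relaxed molecules of the two sides at ωB97X-D/6-311+G(d,p)//B3LYP-D3(BJ)/def2-SVP in the gas phase that comes to 22.8 kcal/mol. Set against B3LYP-D3(BJ)/def2-SVP, ωB97X-D/6-311+G(d,p)//B3LYP-D3(BJ)/def2-SVP raises the barrier, counted from the reactant at its lowest located minimum, by 6.8 kcal/mol, both in electronic energy in the gas phase.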